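Notes to self on the ring opening of `NC1=C(N)C(=O)OC1`, with labels `N[C:2]1=[C:6](N)C[O:5][C:8]1=[O:1]`.

Start with what is drawn. The reactant is a five-membered lactone ring. C8 is the carbonyl carbon: it carries O1 as the carbonyl oxygen, is bonded to the ring oxygen O5, and is bonded to C2. C2 carries an amino group and is double-bonded to C6, which carries the second amino group. C6 is joined to a methylene carbon, and that methylene carbon is joined to O5, which closes the ring.

The product is `N[C:2](=[C:8]=[O:1])[C:6]1(N)C[O:5]1`. Here O5 sits in a three-membered ring with C6 and the methylene carbon, and C8 is left as the middle carbon of a ketene unit between C2 and O1. Reading the bonds across the arrow: C6-O5 forms, C8-O5 breaks, C2-C6 drops to a single bond, and C8-C2 rises to a double bond. So O5 leaves the carbonyl carbon and lands on the alkene carbon two atoms along, while the methylene link to O5 stays untouched. At the saddle point the reacting atoms C8, C2, C6 and O5 form a ring of four atoms.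

The saddle point and the minima on both sides of it were optimised at B3LYP-D3(BJ)/def2-SVP; every other level here is a single point on those structures.

Questions for these notes. How high is the climb for this oxygen shift? How far does that number move when the level is changed while the structures are kept? What does the dispersion term alone do to it?

Convention, so I do not mix things up when I come back to this: energies are given in electronic energy at B3LYP-D3(BJ)/def2-SVP in the gas phase, unless something else is named, and a barrier is counted from the minimum at the reactant end of the path.

Shifts come ahead of the absolute values. The dispersion term opens the list: at B3LYP-D3(BJ)/def2-SVP, in electronic energy, the D3(BJ) dispersion term moves the barrier, counted from the minimum at the reactant end of the path, by 0.4 kcal/mol, which counts as about the same. Next in line is the second of the single-point levels: in electronic energy in the gas phase, the change from B3LYP-D3(BJ)/def2-SVP to M06-2X/def2-TZVP//B3LYP-D3(BJ)/def2-SVP raises the barrier, counted from the minimum at the reactant end of the path, by 3.2 kcal/mol. Then the remaining level: in electronic energy in the gas phase, the change from B3LYP-D3(BJ)/def2-SVP to ωB97M-V/def2-TZVP//B3LYP-D3(BJ)/def2-SVP moves the barrier, counted from the minimum at the reactant end of the path, by 0.7 kcal/mol, which counts as about the same.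

Now the barriers themselves, in the same order of levels: keeping the structures of the saddle point and of the minima on both sides as B3LYP-D3(BJ)/def2-SVP gave them, the barrier in electronic energy above the minimum at the reactant end of the path in the gas phase is 66.7 kcal/mol at B3LYP-D3(BJ)/def2-SVP, 66.4 kcal/mol at B3LYP/def2-SVP, 70.0 kcal/mol at M06-2X/def2-TZVP and 67.5 kcal/mol at ωB97M-V/def2-TZVP.

Reaction energies get their own paragraph. For the geometry's own level the calculation gives a 60.7 kcal/mol reaction energy in electronic energy between the minima at the two ends of the path at B3LYP-D3(BJ)/def2-SVP in the gas phase. With the dispersion term left out it gives a 60.1 kcal/mol reaction energy in electronic energy between the minima at the two ends of the path at B3LYP/def2-SVP//B3LYP-D3(BJ)/def2-SVP in the gas phase. The third level gives a 57.3 kcal/mol reaction energy in electronic energy between the minima at the two ends of the path at M06-2X/def2-TZVP//B3LYP-D3(BJ)/def2-SVP in the gas phase. The fourth level gives a 58.0 kcal/mol reaction energy in electronic energy between the minima at the two ends of the path at ωB97M-V/def2-TZVP//B3LYP-D3(BJ)/def2-SVP in the gas phase.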